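I start with the drawn reactant, `[H]/N=C\[N@+:3]1(O)[CH-:1][C@H:4]1C`. N3, C1 and C4 make a ring of three atoms. N3 carries a formal positive charge, a hydroxyl group and the carbon of an imine group. C1 carries a formal negative charge and one hydrogen. C4 carries a methyl group and one hydrogen. The two opposite charges sit on neighbouring atoms.

Now the product, `[H]/N=C\[N:3](O)/[CH:1]=[CH:4]\C`. The ring is gone. N3 is neutral and keeps the hydroxyl group, the imine carbon and C1. I read off the changes. N3-C4 breaks. C1-C4 rises to a double bond. Nothing else is redrawn. At the saddle point the reacting atoms form a ring of three atoms.

I commit to that. One bond lost, one bond gaining order, both formal charges cancelled.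

Next I need a height for this step, and a convention comes with it. The saddle point and both minima were optimised at B3LYP-D3(BJ)/def2-SVP; energies are given in electronic energy at B3LYP-D3(BJ)/def2-SVP in the gas phase, unless something else is named, and a barrier is counted from the minimum at the reactant end of the path.

How high is the climb at the geometry's own level? What does each of the other levels make of the same stationary points? How much does the number move from one level to the next?

I take the barriers in a row, and the calculation gives that with the saddle point and the minima on both sides kept as optimised at B3LYP-D3(BJ)/def2-SVP, the barrier in electronic energy above the minimum at the reactant end of the path in the gas phase comes to 7.7 kcal/mol at B3LYP-D3(BJ)/def2-SVP, 7.5 kcal/mol at B3LYP/def2-SVP, 12.9 kcal/mol at M06-2X/def2-TZVP and 11.2 kcal/mol at ωB97M-V/def2-TZVP.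

Now the reaction energies, in the same order of levels. At the geometry's own level the calculation gives a reaction energy in electronic energy between the minima at the two ends of the path at B3LYP-D3(BJ)/def2-SVP in the gas phase that comes to -63.5 kcal/mol. With the dispersion term left out it gives a reaction energy in electronic energy between the minima at the two ends of the path at B3LYP/def2-SVP//B3LYP-D3(BJ)/def2-SVP in the gas phase that comes to -64.6 kcal/mol. The third level yields a reaction energy in electronic energy between the minima at the two ends of the path at M06-2X/def2-TZVP//B3LYP-D3(BJ)/def2-SVP in the gas phase that comes to -57.3 kcal/mol. The fourth level yields a reaction energy in electronic energy between the minima at the two ends of the path at ωB97M-V/def2-TZVP//B3LYP-D3(BJ)/def2-SVP in the gas phase that comes to -57.4 kcal/mol.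

Then the shifts of the barrier against the geometry's own level. I begin with the dispersion term: at B3LYP-D3(BJ)/def2-SVP, in electronic energy, the D3(BJ) dispersion term moves the barrier, counted from the minimum at the reactant end of the path, by 0.2 kcal/mol, which counts as about the same. As for the third level, going from B3LYP-D3(BJ)/def2-SVP to M06-2X/def2-TZVP//B3LYP-D3(BJ)/def2-SVP, in electronic energy in the gas phase, raises the barrier, counted from the minimum at the reactant end of the path, by 5.2 kcal/mol. As for the fourth level, going from B3LYP-D3(BJ)/def2-SVP to ωB97M-V/def2-TZVP//B3LYP-D3(BJ)/def2-SVP, in electronic energy in the gas phase, raises the barrier, counted from the minimum at the reactant end of the path, by 3.5 kcal/mol.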